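Faced with `CC(C)[CH:8](C(C)C)[S:1][S@:6](C)=[O:7]>>CC(C)[C:8](C(C)C)=[S:1].C[S:6][OH:7]`, the forecaster pictured O7 of the sulfinyl group reaching back over a ring of five atoms to take H8 from C8 as S1-S6 broke. As drawn, from left to right, this step is a syn elimination of a thiosulfinate over five centres, giving a thiocarbonyl compound and a sulfenic acid.

In the reactant, C8 carries H8 and two isopropyl groups and is bonded to S1. S1 is bonded to S6, which bears a methyl group and O7. On the drawn structures, H8-O7 forms, H8-C8 and S1-S6 break, C8-S1 rises to a double bond and S6-O7 drops to a single bond.

The forecaster reasoned that S1-S6 would be a weak, long bond and that the ring should close easily. It argued that the new carbon-sulfur double bond would be less rewarding than a carbon-carbon double bond. The forecaster thought that the tertiary position at C8 should stabilise the developing double bond. The forecaster judged these points against one another to reach its figure for the barrier. For the transition state, the forecaster expected H8 to stand roughly midway between C8 and O7 and slightly closer to O7. It reasoned that H8-O7 would be short and strong. The forecaster concluded that the transition state would be central.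

The calculation locates a transition state with a single imaginary frequency of 1342i cm-1, and the path runs in one stage. H8-C8 makes up 52% of the stretching of the three forming and breaking bonds in the imaginary mode, while H8-O7 makes up 48% of the stretching of the three forming and breaking bonds in the imaginary mode. S1-S6 makes up 0% of the stretching of the three forming and breaking bonds in the imaginary mode.

The geometry can be taken one bond at a time, starting from the carbon that gives up its hydrogen. The optimised reactant has an H8-C8 distance of 1.11 Å at the reactant end of the path, and the transition state has an H8-C8 distance of 1.37 Å at the transition state. The forecast of 1.38 Å for H8-C8 is 0.01 Å longer than the calculated value and counts as a hit. On the oxygen side, the product end has an H8-O7 distance of 0.97 Å at the product end of the path, set beside an H8-O7 distance of 1.23 Å at the transition state. The forecast of 1.25 Å for H8-O7 is 0.02 Å longer than the calculated value and counts as a hit. The third changing bond, S1-S6, runs from an S1-S6 distance of 2.25 Å at the reactant end of the path to an S1-S6 distance of 2.63 Å at the transition state. The ring of five atoms has an angle H8-C8-S1-S6 of -3° at the transition state.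

Bond orders and charges are the next evidence to consider: the charges are IAO charges and the bond orders are of Wiberg's kind, in the IAO basis, at B3LYP-D3(BJ)/def2-SVP. The transition state has H8-O7 with a bond order of 0.45 at the transition state, H8-C8 with a bond order of 0.42 and S1-S6 with a bond order of 0.38. The bond order of H8-C8 at the transition state, 0.42, and that of S1-S6, 0.38, are about the same. The two remaining bonds of the ring appear as C8-S1 with a bond order of 1.35 at the transition state and S6-O7 with a bond order of 1.09. S6 carries 0.95 e on S6 at the reactant end of the path and then 0.67 e on S6 at the transition state. O7 carries -0.79 e on O7 at the reactant end of the path and then -0.65 e on O7 at the transition state.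

How far has each bond come at this point? H8-O7 has made 52% of its change in bond order, H8-C8 has made 54% of its change in bond order and S1-S6 has made 49% of its change in bond order. On average the three forming and breaking bonds stand at 52% of their change in bond order. The same structure has a synchronicity of 0.98 at the transition state. At the transition state, H8-C8 and H8-O7 are about equally far along, and along the path H8-C8 and H8-O7 change together. The blind forecast that the transition state would be central holds: the transition state is central.

The energies remain. Unless the sentence names something else, read every energy as electronic energy at ωB97M-V/def2-TZVP on geometries from B3LYP-D3(BJ)/def2-SVP in the gas phase and every barrier as measured from the reactant at its lowest located minimum. The overall step comes to a reaction energy of 15.4 kcal/mol at ωB97M-V/def2-TZVP//B3LYP-D3(BJ)/def2-SVP in the gas phase, in electronic energy, between the separate, relaxed molecules of the two sides. For the climb itself, on the geometries optimised at B3LYP-D3(BJ)/def2-SVP, the saddle point's and those of the minima on both sides, the barrier in electronic energy above the reactant at its lowest located minimum in the gas phase comes to 16.6 kcal/mol at B3LYP-D3(BJ)/def2-SVP, 20.7 kcal/mol at M06-2X/6-311+G(d,p), 26.1 kcal/mol at M06-2X/def2-TZVP, 17.2 kcal/mol at PBE0-D3(BJ)/def2-SVP and 28.3 kcal/mol at ωB97M-V/def2-TZVP. The blind forecast of 27.0 kcal/mol for the barrier in electronic energy above the reactant at its lowest located minimum at ωB97M-V/def2-TZVP//B3LYP-D3(BJ)/def2-SVP in the gas phase lies 1.3 kcal/mol under the calculated value and counts as a hit.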